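I begin with what forms and what breaks in this drawing. `[Au+:4]<-1(<-[C:3]2N(C(C)=C(N2C)C)C)<-[C:6](#[C:5]1C)c1cccc(c1[NH2:1])-c1nnc([o:2]1)-c1cc(ccc1)[N+]([O-])=O>>[Au:4](<-[C:3]1N(C)C(=C(C)N1C)C)[C:6]1c2cccc(c2[NH2+:1][C:5]=1C)-c1[o:2]c(nn1)-c1cc([N+]([O-])=O)ccc1`. As the drawing has it, C5-N1 forms, and Au4-C5 breaks. The source of structures and energies is OrbMol v2 (a neural network potential). Now I read the metal. At the start Au4 bears a tetramethyl imidazolylidene carbene. Across from that carbene, C5 and C6 hold Au4 side-on, and these two carbons form an alkyne. C5 carries a methyl group. C6 sits on a benzene ring. The next ring carbon carries an amino group, with N1 bonded to H1 and to a second hydrogen. The carbon after that carries an oxadiazole ring, which contains O2 and bears a nitrophenyl group. The complex is a cation with one charge, taken without a counterion. In the end drawing, N1 and C5 are bonded, and N1, C5, C6 and two benzene carbons form a new ring. Au4 is now bonded only to C3 and C6. The step is the closure of a five-membered ring by a neighbouring heteroatom on a gold-bound alkyne.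

The drawing leaves me with questions. How far apart are N1 and C5 at the top? Does Au4 keep its hold on C6 while it lets go of C5? What happens to the alkyne along the way? Does H1 stay near O2? What does the step cost in energy?

I follow the gold first. At the outset Au4-C5 is 2.24 Å, at the top 2.69 Å, at the finish 3.05 Å. At the outset Au4-C6 is 2.27 Å, at the top 2.09 Å, at the finish 2.05 Å. Next I check the incoming nitrogen. At the top C5-N1 is 2.30 Å, at the finish 1.51 Å. Then I turn to the carbon pair. At the outset C6-C5 is 1.23 Å, at the top 1.26 Å, at the finish 1.34 Å. The angle Au4-C6-C5 passes from 73° at the outset to 104° at the top and to 127° at the finish. The angle C3-Au4-C6 is 176° at the top and 180° at the finish. One contact remains on my list. The distance H1···O2 moves from 2.0 Å through 2.2 Å at the top to 2.5 Å.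

Now I turn to the energies. OrbMol v2 was fitted to ωB97M-V/def2-TZVPD, and a small network taught at this level on similar steps corrected the electronic energies. Zero-point energy is left out of the electronic energies. Values are gas-phase electronic energy, counted from the starting minimum. I read an activation barrier of 15.7 kcal/mol. A single starting conformer lies behind the barrier. The end lies 7.2 kcal/mol below the start. I also note a barrier that comes to 22.9 kcal/mol for the way back. The remaining steps of the cycle were not calculated.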